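`c1ccc([N+:4](=[CH2:7])[O-:3])cc1.C=CC[CH:2]=[CH2:6]`

The ring in which the bonds change holds five atoms, C7, N4 and O3 from one partner and C6 and C2 from the other, in the reaction `c1ccc([N+:4](=[CH2:7])[O-:3])cc1.C=CC[CH:2]=[CH2:6]>>C=CC[C@@H:2]1[CH2:7][N:4](c2ccccc2)[O:3][CH2:6]1`. As drawn, from left to right, this step is a 1,3-dipolar cycloaddition of a nitrone to an alkene. In the nitrone, N4 carries the phenyl ring and a formal positive charge, O3 carries a formal negative charge, and C7 is a methylene end. In the alkene, C2 bears the allyl group and C6 is a methylene end. C7-C2 forms and O3-C6 forms in the same step. C7-N4 drops to a single bond, and C2-C6 drops to a single bond. The other carbon-carbon double bond, in the allyl group, stays as drawn. The product holds a five-membered ring with oxygen bonded to nitrogen. The transition state is endo, with allyl as the reference group.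

How high is the barrier at this saddle point, and what exactly does that number count? How far does it move from one kind of energy to the next? How far does it move from one level of theory to the next, with the geometries held? Unless something else is named, barriers are counted from the separated molecules and given in electronic energy, in the gas phase, at ωB97M-V/def2-TZVP//B3LYP-D3(BJ)/def2-SVP. The calculation finds a 9.1 kcal/mol barrier in electronic energy above the separated molecules at ωB97M-V/def2-TZVP//B3LYP-D3(BJ)/def2-SVP in the gas phase.

Zero-point energy enters next, and the saddle point then shows a 10.7 kcal/mol barrier in electronic energy with zero-point energy above the separated molecules at ωB97M-V/def2-TZVP//B3LYP-D3(BJ)/def2-SVP in the gas phase. The enthalpy of activation is the heat content of the saddle point minus that of the separated molecules at a given temperature. For this step the enthalpy term brings a 10.0 kcal/mol barrier in enthalpy above the separated molecules at ωB97M-V/def2-TZVP//B3LYP-D3(BJ)/def2-SVP in the gas phase. The barrier, counted from the separated molecules, moves by 0.9 kcal/mol when enthalpy takes the place of electronic energy at B3LYP-D3(BJ)/def2-SVP in the gas phase: the two values count as about the same.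

Free energy comes next, with a 23.6 kcal/mol barrier in free energy (harmonic, 1 atm) above the separated molecules at ωB97M-V/def2-TZVP//B3LYP-D3(BJ)/def2-SVP in the gas phase. A second standard state gives a 21.7 kcal/mol barrier in free energy (harmonic, 1 M) above the separated molecules at ωB97M-V/def2-TZVP//B3LYP-D3(BJ)/def2-SVP in the gas phase. The low modes receive their own treatment in the next two values, a 24.3 kcal/mol barrier in free energy (low modes after Grimme, 1 atm) above the separated molecules at ωB97M-V/def2-TZVP//B3LYP-D3(BJ)/def2-SVP in the gas phase and a 22.4 kcal/mol barrier in free energy (low modes after Grimme, 1 M) above the separated molecules at ωB97M-V/def2-TZVP//B3LYP-D3(BJ)/def2-SVP in the gas phase. Measured from the bare electronic value, the last of these gives the following shift: the barrier, counted from the separated molecules, rises by 13.3 kcal/mol when free energy (low modes after Grimme, 1 M) takes the place of electronic energy at B3LYP-D3(BJ)/def2-SVP in the gas phase.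

The level of theory is the remaining question, and the structures stay untouched for it. With the saddle point and the minima on both sides kept as optimised at B3LYP-D3(BJ)/def2-SVP, the barrier in electronic energy above the separated molecules in the gas phase comes to 2.9 kcal/mol at B3LYP-D3(BJ)/def2-SVP, 7.7 kcal/mol at M06-2X/6-311+G(d,p), 9.6 kcal/mol at M06-2X/def2-TZVP, 5.3 kcal/mol at ωB97X-D/def2-SVP and 9.1 kcal/mol at ωB97M-V/def2-TZVP. Each level can also be set against the one that supplied the geometries. For the first of them, with B3LYP-D3(BJ)/def2-SVP as the reference, M06-2X/6-311+G(d,p)//B3LYP-D3(BJ)/def2-SVP gives a barrier, counted from the separated molecules, that is 4.8 kcal/mol higher, in electronic energy in the gas phase. For the second, with B3LYP-D3(BJ)/def2-SVP as the reference, M06-2X/def2-TZVP//B3LYP-D3(BJ)/def2-SVP gives a barrier, counted from the separated molecules, that is 6.7 kcal/mol higher, in electronic energy in the gas phase. For the third, with B3LYP-D3(BJ)/def2-SVP as the reference, ωB97X-D/def2-SVP//B3LYP-D3(BJ)/def2-SVP gives a barrier, counted from the separated molecules, that is 2.4 kcal/mol higher, in electronic energy in the gas phase.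

The step ends with a reaction energy of -30.7 kcal/mol in electronic energy between the minima at the two ends of the path at B3LYP-D3(BJ)/def2-SVP in the gas phase. It also has a reaction energy of -34.5 kcal/mol in electronic energy between the minima at the two ends of the path at ωB97M-V/def2-TZVP//B3LYP-D3(BJ)/def2-SVP in the gas phase.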